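The ring opening `CC(C)(C)O[C@@:5]1(C)[C:7](C)=[CH:6][C:8]1=O>>CC(C)(C)O/[C:5](C)=[C:7](/C)[CH:6]=[C:8]=O` breaks one bond as drawn, C8-C5. In the same step C8-C6 rises to a double bond, C7-C5 rises to a double bond and C6-C7 drops to a single bond.

The reactant is a four-membered ring that holds a ketone and a carbon-carbon double bond. Round that ring, the carbonyl carbon C8 is joined to C5 and to C6, C6 carries a hydrogen and is double-bonded to C7, and C7 carries a methyl group and is joined to C5. C5 bears a methyl group and the tert-butoxy group, and it is the one stereocentre of the molecule. In the product the ring is gone: the atoms form an open chain C8, C6, C7, C5, with C8 as the central carbon of a ketene, flanked by its oxygen and by C6. C5 is now an alkene carbon and a stereocentre no longer. The tert-butoxy oxygen stays on C5 throughout, and the tert-butyl group takes no part in the bond changes as drawn.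

The fork lies at the double bond C7-C5 of the product. Each of its two carbons carries two different groups: C5 the methyl group and the tert-butoxy group, C7 the methyl group and the chain that ends in the ketene. Two alkenes can be drawn from these groups, the Z-alkene `C/C(C=C=O)=C(\C)OC(C)(C)C` and the E-alkene `C/C(C=C=O)=C(/C)OC(C)(C)C`. The Z-alkene path is drawn from `CC(C)(C)O[C@@:5]1(C)[C:7](C)=[CH:6][C:8]1=O` and the E-alkene path from `CC(C)(C)O[C@:5]1(C)[C:7](C)=[CH:6][C:8]1=O`, two mirror-image drawings with the same atoms joined in the same order. The hand drawn is arbitrary: either enantiomer can take either path. The bonds that change are the same on both paths; the paths differ by name and by the alkene at their end.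

How far has C8-C5 come apart at each transition state? Where on each path does the transition state stand? How high is each barrier, and what gap lies between the two? Do the two products differ in energy as well?

For the progress of the breaking bond, by bond order is meant the Wiberg bond order in the IAO basis, at B3LYP-D3(BJ)/def2-SVP. Set side by side, the two paths are about the same in the C8-C5 distance and the share of its change in bond order that C8-C5 has made, all at the transition state. As for the place of the saddle point on the path, the transition state is central in both paths.

The heights of the barriers are the next question. For the energies, the level here is ωB97M-V/def2-TZVP//B3LYP-D3(BJ)/def2-SVP in the gas phase and the kind of energy electronic energy, save where another is named; a barrier is measured from the reactant at its lowest located minimum. Between the two paths, going from the Z-alkene path to the E-alkene path lowers the barrier in electronic energy above the reactant at its lowest located minimum at ωB97M-V/def2-TZVP//B3LYP-D3(BJ)/def2-SVP in the gas phase by 11.0 kcal/mol, from 37.4 kcal/mol to 26.4 kcal/mol. The E-alkene path is favoured over the Z-alkene path, of the paths computed.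

The products come next. The Z-alkene path has a reaction energy of -1.2 kcal/mol in electronic energy between the reactant and the product, each at its lowest located minimum at ωB97M-V/def2-TZVP//B3LYP-D3(BJ)/def2-SVP in the gas phase on the Z-alkene path. The E-alkene path has a reaction energy of 0.7 kcal/mol in electronic energy between the reactant and the product, each at its lowest located minimum at ωB97M-V/def2-TZVP//B3LYP-D3(BJ)/def2-SVP in the gas phase on the E-alkene path.

The method that supplied the geometries has barriers of its own. The barrier in electronic energy above the reactant at its lowest located minimum at B3LYP-D3(BJ)/def2-SVP in the gas phase on the E-alkene path, 23.3 kcal/mol, is lower than that on the Z-alkene path, 34.9 kcal/mol.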